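`C[C:6](=[CH2:2])[C:8](F)=[CH2:1].COC[CH:4]=[O:5]>>COC[C@H:4]1[CH2:1][C:8](F)=[C:6](C)[CH2:2][O:5]1` One molecule is a butadiene that carries a methyl group on one inner carbon and a fluorine on the other; its partner is an aldehyde with a methoxymethyl group on the carbonyl carbon. The product is a six-membered ring with one oxygen in it. Two bonds form, C1-C4 and C2-O5. In the calculation, where the path begins, the two partners lie side by side in one complex.

Bond by bond, the Wiberg order (IAO basis, at B3LYP-D3(BJ)/def2-SVP) at the reactant end of the path, then at the transition state, then at the product end: C1-C4 0.01, 0.50, 0.98; C2-O5 0.01, 0.30, 0.97; C8-C6 1.04, 1.31, 1.78; C1-C8 1.84, 1.37, 1.02; C6-C2 1.87, 1.51, 1.00; C4-O5 1.92, 1.43, 0.96.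

C1-C4 joins the methylene end next to the fluorine-bearing carbon to the carbonyl carbon, and C2-O5 joins the methylene end next to the methyl-bearing carbon to the carbonyl oxygen. At the exo saddle point, where the reacting atoms make a ring of six, of the bonds that form or break, C1-C4, which forms, has come furthest at the transition state, 50% of its change in bond order, and C2-O5, which forms, least, 31%. In the mode that belongs to the single imaginary frequency of 556i cm-1 at the transition state, C1-C4 has the largest share of the stretching of the two forming bonds: 76%.

The IAO charges on the labelled atoms, at B3LYP-D3(BJ)/def2-SVP, in e, again at the reactant end of the path, the transition state and the product end: C1 -0.35, -0.33, -0.28; C8 0.28, 0.34, 0.27; C6 0.00, -0.05, -0.07; C2 -0.29, -0.14, -0.03; C4 0.26, 0.16, 0.10; O5 -0.38, -0.48, -0.39.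

C2 is the terminal methylene carbon of the diene on the methyl side, the carbon that ends up bonded to the ring oxygen O5. By the computed charges, the largest shift toward positive charge among the labelled atoms on the way to the transition state is C2's: 0.15 e. Of the whole shift in charge on the labelled atoms about half lies before the transition state. Two of the changing bonds end at C2: the double bond to C6 as drawn in the diene, and the new bond to O5. The Wiberg orders of an atom's own changing bonds, summed at the reactant end of the path, then at the transition state, then at the product end: C2 (C2-O5 and C6-C2): 1.88, 1.81, 1.97, with a value at the transition state that is neither its lowest nor its highest by as much as 0.10.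

For the diene and the aldehyde to reach this six-atom saddle point, the calculation finds a 24.9 kcal/mol barrier in electronic energy above the separated molecules at ωB97M-V/def2-TZVP//B3LYP-D3(BJ)/def2-SVP in the gas phase.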